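In `C[C@@:9]1(O)[CH2:2][C@H:7]1O>>C/[C:9](O)=[CH:2]/[CH2:7]O`, with C7-H2 to be made and C2-H2 and C9-C7 to be broken, what does the step do to the molecule, and how far is its barrier corrected? In this step, as in every member of its class, a carbon-hydrogen bond forms, a carbon-carbon bond breaks, a carbon-hydrogen bond breaks and a carbon-carbon single bond becomes a double bond; the members are steps that start from one molecule, all from two public data sets and recomputed here. Of a structure only the changing bonds, and which of them have an atom in common, decide on membership; 10 non-hydrogen atoms is the largest member's size. The reactant is a cyclopropane carrying two hydroxyl groups: C9, C2 and C7 make up its three-membered ring. C9 bears a methyl group and a hydroxyl group. C7 bears a hydroxyl group and one hydrogen. C2 is the methylene carbon of the ring and carries H2 and a second hydrogen. C9 and C7 are the two stereocentres as drawn. H2 is the hydrogen that changes partner: C2-H2 breaks and C7-H2 forms. C9-C7 breaks in the same step and the ring opens. C9-C2 rises to a double bond. At the saddle point the reacting atoms C9, C7, H2 and C2 form a ring of four atoms. The product is an open-chain enol with a second hydroxyl group on C7. New in it is the C9-C2 double bond, drawn with the methyl group and C7 trans: C9 now bears the methyl and hydroxyl groups on that double bond, C2 bears one hydrogen, and C7 is a methylene carbon holding the former H2.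

One level throughout, B3LYP-D3(BJ)/def2-SVP, geometries and harmonic frequencies included; 298.15 K, an ideal gas at 1 atm; in this class one molecule passes through the saddle point; each barrier is taken from the minimum at the reactant end of the path. To the electronic barrier are added the changes in zero-point energy and thermal enthalpy and the entropy term, which is minus the temperature times the change in entropy. This step's barrier goes from 69.3 kcal/mol in electronic energy to 66.6 kcal/mol in free energy: by -2.7 kcal/mol. Among 270 steps of this class the correction runs from -6.1 kcal/mol to -2.0 kcal/mol in four cases of five, with -3.1 kcal/mol as its median; the step told here lies inside that range. An estimate for a further step of the class: its electronic barrier with 3.1 kcal/mol taken off, give or take 3.0 kcal/mol; at least four counted steps in five bear that out. For this step the median correction gives 66.2 kcal/mol, the computed barrier 66.6 kcal/mol: a gap of 0.4 kcal/mol, inside the margin.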